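`[CH:4]#[CH:8].c1ccc(O[BH:6]Oc2ccccc2)cc1`

C4-B6 and C8-H6 have to form and B6-H6 has to break in `[CH:4]#[CH:8].c1ccc(O[BH:6]Oc2ccccc2)cc1>>c1ccc(O[B:6](Oc2ccccc2)[CH:4]=[CH2:8])cc1`. Reading the drawing atom by atom, H6 ends on C8, B6 ends on C4, and the two phenoxy groups stay on B6 on both sides of the arrow. Between C4 and C8 the drawing has a triple bond on the left and a double bond on the right. As drawn, from left to right, this step is a hydroboration of an alkyne by a free monomeric borane, boron and hydrogen adding to one side over four centres.

The drawing says what changes and leaves open what the change costs. So what has to be known before anyone quotes a barrier? Above which starting point is the saddle point measured? Which method puts the energy on it? How far does the answer move when either choice changes?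

One convention has to be fixed before any energy is quoted: unless something else is named, an energy here is an electronic energy at ωB97M-V/def2-TZVP on geometries from B3LYP-D3(BJ)/def2-SVP in the gas phase and a barrier is counted from the separated molecules. On that convention, the calculation gives a barrier of 25.9 kcal/mol in electronic energy above the separated molecules at ωB97M-V/def2-TZVP//B3LYP-D3(BJ)/def2-SVP in the gas phase.

Is that the barrier, then? A sceptic asks next about the zero. Separated molecules are one possible start. Two partners can also settle into a complex, and that complex is the minimum at the reactant end of the path. From that minimum, the same saddle point carries a barrier of 29.5 kcal/mol in electronic energy above the complex of the two partners at ωB97M-V/def2-TZVP//B3LYP-D3(BJ)/def2-SVP in the gas phase.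

How far apart do the two zeros lie for the level that made the geometries? Counted from the complex of the two partners the barrier in electronic energy at B3LYP-D3(BJ)/def2-SVP in the gas phase is 5.0 kcal/mol higher than counted from the separated molecules. The depth of the complex is no sharp number here: in a double-zeta basis close partners borrow each other's basis functions, and that lowers both the complex and the transition state by a few kcal/mol against the separated molecules.

The zero is one question and the method is another. Keep the structures fixed, then, and ask only what each method makes of them. One set of structures, the saddle point and the minima on both sides as optimised at B3LYP-D3(BJ)/def2-SVP, gives a barrier in electronic energy above the separated molecules in the gas phase of 22.9 kcal/mol at B3LYP-D3(BJ)/def2-SVP, 23.4 kcal/mol at M06-2X/6-31G(d), 21.5 kcal/mol at ωB97X-D/def2-SVP, 26.5 kcal/mol at ωB97X-D/def2-TZVP and 25.9 kcal/mol at ωB97M-V/def2-TZVP.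

Values side by side still need a reference before any shift can be named. The natural reference is the method that produced the geometries, and the others can be taken one at a time. With B3LYP-D3(BJ)/def2-SVP as the reference, M06-2X/6-31G(d)//B3LYP-D3(BJ)/def2-SVP moves the barrier, counted from the separated molecules, by no more than 0.5 kcal/mol, in electronic energy in the gas phase: the two values count as about the same. The next comparison runs on the same footing: with B3LYP-D3(BJ)/def2-SVP as the reference, ωB97X-D/def2-SVP//B3LYP-D3(BJ)/def2-SVP gives a barrier, counted from the separated molecules, that is 1.4 kcal/mol lower, in electronic energy in the gas phase. The third one remains: with B3LYP-D3(BJ)/def2-SVP as the reference, ωB97X-D/def2-TZVP//B3LYP-D3(BJ)/def2-SVP gives a barrier, counted from the separated molecules, that is 3.6 kcal/mol higher, in electronic energy in the gas phase.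

One question is left: where does the step lead once the saddle point is passed? The path ends in a -49.8 kcal/mol reaction energy in electronic energy between the minima at the two ends of the path at B3LYP-D3(BJ)/def2-SVP in the gas phase. The calculation also finds a -46.7 kcal/mol reaction energy in electronic energy between the minima at the two ends of the path at ωB97M-V/def2-TZVP//B3LYP-D3(BJ)/def2-SVP in the gas phase.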